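The forecaster could see the structures of both sides, the bonds that change, the level, the medium and what was asked. It could see no number of the calculation: no length, no charge, no energy.

The step as drawn is `Cc1ccc([C:9]2=[CH:4][CH:7]=[CH:6][C@H:8]2[SiH3:1])cc1>>Cc1ccc([C@:9]2([SiH3:1])[CH:4]=[CH:7][CH:6]=[CH:8]2)cc1`. The step drawn here, read from left to right, is a [1,5]-sigmatropic shift of a silyl group around a cyclopentadiene ring.

What do the structures show? The ring holds five carbons. On the left the silyl group stands on C8, a ring carbon that also bears a hydrogen. Its neighbour C9 bears the para-tolyl group and is doubly bonded to C4, while C7 is doubly bonded to C6. On the right C9 bears both the aryl group and the silyl group, and C8 keeps its hydrogen. Si1-C8 breaks and Si1-C9 forms. C8-C6 rises to a double bond and C4-C7 rises to a double bond. C9-C4 drops to a single bond and C7-C6 drops to a single bond.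

What should the saddle point look like? The forecaster reasoned that a large, polarisable silicon atom could bridge C8 and C9. It pictured silicon attached to both carbons, with both bonds stretched beyond a normal silicon-carbon single bond. The forecaster expected the remaining three ring carbons to carry a delocalised, allyl-like system. The forecaster concluded that this bridged geometry would be central. The forecaster expected the forming bond to C9 to be slightly shorter than the breaking bond to C8.

And how high should the climb be? The forecaster thought that the long, weak bond from silicon to carbon would keep the barrier down. It expected the loss of aryl conjugation at C9 to raise the barrier a little, and it expected contact between the silyl group and the aryl ring to do the same.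

Now to the calculation, and to the question of whether anything lies between the two sides. The path runs in one stage, and its saddle point carries a single imaginary frequency of 329i cm-1.

Where does silicon stand on that path? Take the bond that breaks. The path opens with Si1-C8 measuring 1.92 Å at the reactant end of the path, and then comes Si1-C8 measuring 2.18 Å at the transition state. The forecast of 2.28 Å for Si1-C8 was 0.10 Å too long, which counts as a hit.

Next, the new bond. The path closes with Si1-C9 measuring 1.95 Å at the product end of the path, and the saddle region has Si1-C9 measuring 2.16 Å at the transition state. The forecast of 2.22 Å for Si1-C9 was 0.06 Å too long, which counts as a hit.

Lengths alone leave the electrons out of the account, so the next question needs a definition. By bond order is meant the Wiberg bond order in the IAO basis, by charge the IAO charge, at B3LYP-D3(BJ)/def2-SVP.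

How far have the two bonds to silicon come? The transition state has Si1-C9 with a bond order of 0.41 at the transition state and Si1-C8 with a bond order of 0.41. Si1-C9 has made 53% of its change in bond order, and Si1-C8 has made 53% of its change in bond order. On average the two forming and breaking bonds stand at 53% of their change in bond order. In the motion across the saddle, of the stretching of the two forming and breaking bonds in the imaginary mode, Si1-C9 makes up 48%, and of the stretching of the two forming and breaking bonds in the imaginary mode, Si1-C8 makes up 52%. The calculation assigns the step a synchronicity of 1.00 at the transition state. The blind forecast that the transition state would be central holds: the transition state is central.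

What of the ring around the migrating group? The transition state has C8-C6 with a bond order of 1.36 at the transition state and C4-C7 with a bond order of 1.47. The other pair stands as C9-C4 with a bond order of 1.28 and C7-C6 with a bond order of 1.42.

Where does the charge sit on the three atoms at the centre of the shift? For the silicon, the path begins with Si1 with a charge of 0.65 e at the reactant end of the path and reaches Si1 with a charge of 0.69 e at the transition state. For the two carbons, C8 with a charge of -0.36 e at the reactant end of the path stands beside C8 with a charge of -0.24 e at the transition state, and C9 with a charge of -0.01 e at the reactant end of the path beside C9 with a charge of -0.10 e at the transition state.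

That leaves the energies, and a convention comes with them: unless something else is named, an energy here is a free energy (low modes after Grimme, 1 atm) at ωB97M-V/def2-TZVP on geometries from B3LYP-D3(BJ)/def2-SVP in the gas phase, and a barrier is counted from the reactant at its lowest located minimum.

What separates the two sides? The calculation arrives at a reaction energy of 5.3 kcal/mol in free energy (low modes after Grimme, 1 atm) between the separate, relaxed molecules of the two sides at ωB97M-V/def2-TZVP//B3LYP-D3(BJ)/def2-SVP in the gas phase.

Does a surrounding medium matter for the climb? For the polar case, going from the gas phase to the SMD (solvation model based on density) continuum model of acetonitrile at B3LYP-D3(BJ)/def2-SVP, in electronic energy, moves the barrier, counted from the reactant at its lowest located minimum, by 0.2 kcal/mol, which counts as about the same. For the other case, going from the gas phase to the SMD (solvation model based on density) continuum model of toluene at B3LYP-D3(BJ)/def2-SVP, in electronic energy, moves the barrier, counted from the reactant at its lowest located minimum, by 0.2 kcal/mol, which counts as about the same.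

How high, then, is the pass itself? The barrier in free energy (low modes after Grimme, 1 atm) above the reactant at its lowest located minimum in the gas phase, always with the saddle point and the minima on both sides as optimised at B3LYP-D3(BJ)/def2-SVP, comes to 17.3 kcal/mol at B3LYP-D3(BJ)/def2-SVP, 18.2 kcal/mol at B3LYP/6-31G(d), 14.2 kcal/mol at M06-2X/def2-TZVP, 14.1 kcal/mol at PBE0-D3(BJ)/def2-TZVP and 14.7 kcal/mol at ωB97M-V/def2-TZVP. The blind forecast of 17.0 kcal/mol for the barrier in free energy (low modes after Grimme, 1 atm) above the reactant at its lowest located minimum at ωB97M-V/def2-TZVP//B3LYP-D3(BJ)/def2-SVP in the gas phase was 2.3 kcal/mol too high.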